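Which bonds must be made and which altered in `C[C:8](=[O:2])[C:1](c1ccncc1)=[C:3]=[O:5].[CH:10]#[CH:4]>>C[c:8]1[o:2][cH:10][cH:4][c:3](=[O:5])[c:1]1-c1ccncc1`, and what does the calculation give for this step?

As drawn, from left to right, this step is a [4+2] cycloaddition of an alpha-oxoketene with an alkyne to a 4H-pyran-4-one.

Two bonds have to be made, O2-C10 and C3-C4, and neither side loses an atom. The molecule on the left, `C[C:8](=[O:2])[C:1](=[C:3]=[O:5])c1ccncc1`, is a ketene whose central carbon C3 is doubly bonded to C1 and to O5. C1 carries two substituents: a pyridine ring, bonded through the carbon opposite its nitrogen, and an acetyl group, whose carbonyl carbon C8 holds O2 and a methyl group. Its partner, `[CH:10]#[CH:4]`, is ethyne: C10 and C4 are joined by a triple bond, and each bears one hydrogen and no other substituent. The product, `C[c:8]1[o:2][cH:10][cH:4][c:3](=[O:5])[c:1]1-c1ccncc1`, is one molecule. O2-C10 joins the acetyl oxygen to one alkyne carbon, C3-C4 joins the ketene carbon to the other, and a ring of six atoms closes. In the ring, O2-C8 drops to a single bond, C8-C1 rises to a double bond, C1-C3 drops to a single bond, and C10-C4 becomes a double bond. C3 is now the ring's carbonyl carbon, with O5 outside the ring.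

Each reaction energy is taken between the separate, relaxed molecules of the two sides; the energies are electronic, in the gas phase; the geometries come from B3LYP-D3(BJ)/def2-SVP and stay the same at both levels.

For this step the calculation gives a reaction energy of -65.7 kcal/mol at B3LYP-D3(BJ)/def2-SVP and of -59.5 kcal/mol at ωB97M-V/def2-TZVP: a shift of +6.2 kcal/mol.

Over 277 counted steps of this class, the median shift is +6.0 kcal/mol and eight of ten fall between +4.5 kcal/mol and +7.2 kcal/mol; among those counted, this step lies inside that span.

As to a further step of the class, add 6.0 kcal/mol to the value at B3LYP-D3(BJ)/def2-SVP, and the result estimates its reaction energy at ωB97M-V/def2-TZVP, usually to within 1.5 kcal/mol (how far the span above reaches from its median); the margin is on the shift between the two levels alone, not on how accurate either level is.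

For this step the rule yields -65.7 kcal/mol plus 6.0 kcal/mol, that is -59.7 kcal/mol; the value computed at ωB97M-V/def2-TZVP is -59.5 kcal/mol, 0.2 kcal/mol away, inside the margin.

How often such an estimate holds was counted on some computed cases of the class; for further cases it may hold less often.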